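`C[C:2]([CH3:1])=[CH:7]/[C:4](C)=[N:9]/c1cccc(C#N)c1`

Two methyl groups sit on C2 at one end of the reactant, and an aryl ring sits on N9 at the other: `C[C:2]([CH3:1])=[CH:7]/[C:4](C)=[N:9]/c1cccc(C#N)c1>>C[C:2](=[CH2:1])/[CH:7]=[C:4](/C)[NH:9]c1cccc(C#N)c1`. The step drawn here, read from left to right, is a [1,5] sigmatropic shift of hydrogen from a methyl group, cis to the imine carbon and facing the lone pair of nitrogen, to the nitrogen of a 1-azadiene, giving a dienamine.

What is joined to what in the reactant? C1 is the carbon of one of the two methyl groups on C2 and bears H1 with two further hydrogens. C2 is joined to C1, to the second methyl group and, by a double bond, to C7. C7 bears one hydrogen and is joined by a single bond to C4. C4 carries a third methyl group and a double bond to N9. The chain from C1 through C2, C7 and C4 to N9 has five heavy atoms.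

What does the aryl ring carry? It is a benzene ring joined to N9 through one of its carbons, with a cyano group meta to that carbon. Every atom of the reactant and of the product is formally neutral.

Which bonds change? H1-C1 breaks and H1-N9 forms. Along the chain, C1-C2 rises to a double bond, C2-C7 drops to a single bond, C7-C4 rises to a double bond, and C4-N9 drops to a single bond.

What is new in the product? C1 is now a methylene end on C2, and N9 bears the former H1 beside C4 and the aryl ring.

Geometries from B3LYP-D3(BJ)/def2-SVP; on them electronic energies in the gas phase, barriers from the reactant at its lowest located minimum.

28.7 kcal/mol at M06-2X/def2-TZVP, 29.4 kcal/mol at ωB97M-V/def2-TZVP: this step's barrier moves by +0.7 kcal/mol between the two. In its class 193 steps are computed alike, median move +0.5 kcal/mol; between +0.2 kcal/mol and +0.8 kcal/mol fall eight of ten moves: this step lies inside that span. Take the barrier at M06-2X/def2-TZVP of a next step computed alike and add the median of its class; the barrier at ωB97M-V/def2-TZVP should lie within 0.3 kcal/mol of that: it held in eight of ten or more of these steps. Left as they are, this step's two barriers are 0.7 kcal/mol apart; the class's median added gives a sum of 29.2 kcal/mol, 0.2 kcal/mol away: within the allowance. This step is one of the 193 steps counted.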